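Start with the labelled ring, `C[C@H:8]1[CH:7]=[C:9](Cl)[CH2:4][N:3]=[N:6]1`. This ring has six atoms. A methyl group sits on C8, the carbon bonded to N6. A chlorine sits on C9, and C9 is bonded to C4, the methylene carbon attached to N3. Now you can see the whole step: `C[C@H:8]1[CH:7]=[C:9](Cl)[CH2:4][N:3]=[N:6]1>>C/[CH:8]=[CH:7]/[C:9](Cl)=[CH2:4].[N:3]#[N:6]`.

The step drawn here, read from left to right, is a retro-Diels-Alder loss of dinitrogen from a 3,6-dihydropyridazine to a diene.

What has to change? C8-N6 and C4-N3 break. C8-C7 rises to a double bond, C9-C4 rises to a double bond, and C7-C9 drops to a single bond. N3-N6 goes from a double bond to a triple bond.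

What might you expect from these structures? The forecaster reasoned that the barrier would come from the cost of lengthening two sigma bonds while the pi system reorganized. The forecaster expected a large driving force because a nitrogen-nitrogen triple bond and a conjugated diene would replace two carbon-nitrogen single bonds and an azo linkage. It expected a strongly exothermic step.

So how high is the climb? What follows is electronic energy at ωB97M-V/def2-TZVP on geometries from B3LYP-D3(BJ)/def2-SVP in the gas phase wherever nothing else is named, with each barrier counted from the reactant at its lowest located minimum. The calculation finds an 11.9 kcal/mol barrier in electronic energy above the reactant at its lowest located minimum at ωB97M-V/def2-TZVP//B3LYP-D3(BJ)/def2-SVP in the gas phase. The blind forecast of 32.0 kcal/mol for the barrier in electronic energy above the reactant at its lowest located minimum at ωB97M-V/def2-TZVP//B3LYP-D3(BJ)/def2-SVP in the gas phase came out 20.1 kcal/mol too high.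

Now walk through the kinds of energy, starting from that bare electronic value. The first stop is a 10.1 kcal/mol barrier in electronic energy with zero-point energy above the reactant at its lowest located minimum at ωB97M-V/def2-TZVP//B3LYP-D3(BJ)/def2-SVP in the gas phase. Next comes a 10.3 kcal/mol barrier in enthalpy above the reactant at its lowest located minimum at ωB97M-V/def2-TZVP//B3LYP-D3(BJ)/def2-SVP in the gas phase. The stop after that brings you to a 10.1 kcal/mol barrier in free energy (harmonic, 1 atm) above the reactant at its lowest located minimum at ωB97M-V/def2-TZVP//B3LYP-D3(BJ)/def2-SVP in the gas phase. The free energy of activation is the gap between the saddle point and the starting minimum that enters a rate expression. Treat the low modes another way and you have a 10.0 kcal/mol barrier in free energy (low modes after Grimme, 1 atm) above the reactant at its lowest located minimum at ωB97M-V/def2-TZVP//B3LYP-D3(BJ)/def2-SVP in the gas phase.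

And the standard state? Here you have a 10.1 kcal/mol barrier in free energy (harmonic, 1 M) above the reactant at its lowest located minimum at ωB97M-V/def2-TZVP//B3LYP-D3(BJ)/def2-SVP in the gas phase, and beside it a 10.0 kcal/mol barrier in free energy (low modes after Grimme, 1 M) above the reactant at its lowest located minimum at ωB97M-V/def2-TZVP//B3LYP-D3(BJ)/def2-SVP in the gas phase.

What if you keep the geometries and swap the method? With the saddle point and the minima on both sides kept as optimised at B3LYP-D3(BJ)/def2-SVP, the barrier in electronic energy above the reactant at its lowest located minimum in the gas phase comes to 8.8 kcal/mol at B3LYP-D3(BJ)/def2-SVP, 7.9 kcal/mol at B3LYP/6-31G(d), 7.9 kcal/mol at B3LYP-D3(BJ)/6-31G(d), 10.9 kcal/mol at M06-2X/def2-TZVP and 11.9 kcal/mol at ωB97M-V/def2-TZVP.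

How far does each method move the number? Set against B3LYP-D3(BJ)/def2-SVP, B3LYP/6-31G(d)//B3LYP-D3(BJ)/def2-SVP moves the barrier, counted from the reactant at its lowest located minimum, by 0.9 kcal/mol, which counts as about the same, both in electronic energy in the gas phase. Then, set against B3LYP-D3(BJ)/def2-SVP, B3LYP-D3(BJ)/6-31G(d)//B3LYP-D3(BJ)/def2-SVP moves the barrier, counted from the reactant at its lowest located minimum, by 0.9 kcal/mol, which counts as about the same, both in electronic energy in the gas phase. For the third, set against B3LYP-D3(BJ)/def2-SVP, M06-2X/def2-TZVP//B3LYP-D3(BJ)/def2-SVP raises the barrier, counted from the reactant at its lowest located minimum, by 2.1 kcal/mol, both in electronic energy in the gas phase.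

Last comes the surrounding medium, with four continuum treatments on hand. Going from the gas phase to a conductor-like polarizable continuum model of acetonitrile at B3LYP-D3(BJ)/def2-SVP, in electronic energy, raises the barrier, counted from the reactant at its lowest located minimum, by 1.5 kcal/mol, and going from the gas phase to the SMD (solvation model based on density) continuum model of acetonitrile at B3LYP-D3(BJ)/def2-SVP, in electronic energy, raises the barrier, counted from the reactant at its lowest located minimum, by 2.1 kcal/mol. Going from the gas phase to a conductor-like polarizable continuum model of toluene at B3LYP-D3(BJ)/def2-SVP, in electronic energy, moves the barrier, counted from the reactant at its lowest located minimum, by 0.8 kcal/mol, which counts as about the same, and going from the gas phase to the SMD (solvation model based on density) continuum model of toluene at B3LYP-D3(BJ)/def2-SVP, in electronic energy, raises the barrier, counted from the reactant at its lowest located minimum, by 1.2 kcal/mol.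

Where does the step lead? You land on a -36.7 kcal/mol reaction energy in electronic energy between the minima at the two ends of the path at ωB97M-V/def2-TZVP//B3LYP-D3(BJ)/def2-SVP in the gas phase. Beside it stands a -32.7 kcal/mol reaction energy in electronic energy between the minima at the two ends of the path at B3LYP-D3(BJ)/def2-SVP in the gas phase. A third figure is a -37.8 kcal/mol reaction energy in electronic energy between the separate, relaxed molecules of the two sides at ωB97M-V/def2-TZVP//B3LYP-D3(BJ)/def2-SVP in the gas phase. The blind forecast of -45.0 kcal/mol for the reaction energy in electronic energy between the separate, relaxed molecules of the two sides at ωB97M-V/def2-TZVP//B3LYP-D3(BJ)/def2-SVP in the gas phase came out 7.2 kcal/mol too low.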